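Student: What happens, bond by bond, when the epoxide carbon of `C1N[C@H]1[C@H]1[CH2:9][O:5]1` gives up both of its hydrogens as a hydrogen molecule?

Tutor: Begin with the bonds themselves. C9-H9a breaks, C9-H9b breaks, and H9a-H9b forms. Here is the reaction written out with its labels: `C1N[C@H]1[C@@H]1[O:5][CH2:9]1>>C1N[C@H]1[C@@H]1[O+:5]=[C-:9]1.[H][H]`. C9 is the methylene carbon of the three-membered ring that holds O5, and H9a and H9b are the two hydrogens it carries. The other ring carbon bears the second small ring, the one with nitrogen, and nothing in that part is redrawn. In the product `[C-:9]1=[O+:5][C@H]1[C@H]1CN1` C9 has no hydrogen left; it is drawn with a negative formal charge, and O5 with a positive one. The second product is `[H][H]`. The reacting atoms C9, H9a and H9b make up a ring of three atoms at the transition state.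

That leaves several things open. Where along the path does the transition state lie? How do the two hydrogens stand relative to C9 and to each other near the top? How high is the barrier? And what does the molecule look like at the product end of the path?

Two conventions are needed for the answers. On the bonds, by bond order is meant the Wiberg bond order in the IAO basis, by charge the IAO charge. On the energies, unless something else is named, an energy here is an electronic energy at B3LYP-D3(BJ)/def2-SVP in the gas phase, and a barrier is counted from the minimum at the reactant end of the path.

Now walk along the path from the reactant end, and look at the triangle of C9, H9a and H9b. The things to watch are the two distances from carbon to hydrogen, and the distance between the two hydrogens. The calculation finds that at 27% of the stretch of the path in which the bonds change the electronic energy at B3LYP-D3(BJ)/def2-SVP in the gas phase is 92.8 kcal/mol above the minimum at the reactant end of the path, with H9a-H9b at 1.04 Å (bond order 0.23), C9-H9a at 1.64 Å (0.64), C9-H9b at 1.17 Å (0.68).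

Where is the top of the path? According to the calculation, the transition state lies at 30% of the stretch of the path in which the bonds change. Do the bonds change in one sweep or in separate episodes? The calculation finds that along the path the bonds change in one stage. How does the new bond stand there against one of the old ones? By the bond orders, at the transition state, C9-H9b and H9a-H9b are about equally far along.

How high is the top, then? For the path itself the calculation gives a 93.0 kcal/mol barrier in electronic energy above the minimum at the reactant end of the path at B3LYP-D3(BJ)/def2-SVP in the gas phase. On the same geometries a second calculation gives a 95.4 kcal/mol barrier in electronic energy above the minimum at the reactant end of the path at ωB97M-V/def2-TZVP//B3LYP-D3(BJ)/def2-SVP in the gas phase.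

Go on past the top, toward the product end. Look again at the same three distances, and ask whether H9a and H9b still belong to C9 or to each other, and where the energy stands. The calculation finds that at 97% of the stretch of the path in which the bonds change the electronic energy at B3LYP-D3(BJ)/def2-SVP in the gas phase is 76.5 kcal/mol above the minimum at the reactant end of the path, with H9a-H9b at 0.76 Å (bond order 0.93), C9-H9a at 2.62 Å (0.06), C9-H9b at 2.03 Å (0.06).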